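`O=[c:6]1[o:7][n:2][c:5](-[c:1]2ccc(-c3ccccc3F)cc2)[o:4]1`

Which bonds have to be made and broken, among C1-N2, C1-C5, N2-O7 and C6-O4? Read them off the reaction as drawn: `O=[c:6]1[o:7][n:2][c:5](-[c:1]2ccc(-c3ccccc3F)cc2)[o:4]1>>O=[C:6]=[O:7].Fc1ccccc1-c1cc[c:1]([N:2]=[C:5]=[O:4])cc1`. The step drawn here, read from left to right, is a loss of carbon dioxide from a dioxazolone to an isocyanate (the Lossen type).

What is the reactant, then? Walk around its five-membered ring and you meet C5, N2, O7, C6 and O4, and O4 closes the ring back onto C5. C6 is bonded to both ring oxygens, O7 and O4, and it also carries a carbonyl oxygen outside the ring. C5 stands between N2 and O4, and outside the ring it bears an aryl group through C1. N2 has just its two ring neighbours, C5 and O7. What is that aryl group? It is a benzene ring with C1 as one substituted position, and para to C1 stands a second benzene ring, with a fluorine ortho to the bond between the two rings. None of the reacting atoms carries a hydrogen.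

Now, what leaves the ring? With N2-O7 and C6-O4 broken, C6 keeps O7 and its carbonyl oxygen, and O7-C6 rises to a double bond: that unit is carbon dioxide. And what is new in the other product? C1-C5 is lost and a new C1-N2 bond takes its place, so the aryl group now stands on N2. C5-O4 rises to a double bond, and C5 now bears N2 and O4 as the carbon of the isocyanate group. The second benzene ring and its fluorine stand outside every bond change in this step.

Counted from the reactant at its lowest located minimum: electronic energies, gas phase, geometries from B3LYP-D3(BJ)/def2-SVP throughout. Between B3LYP-D3(BJ)/def2-SVP and B3LYP-D3(BJ)/def2-TZVP this step's barrier moves by -4.5 kcal/mol: from 42.2 kcal/mol to 37.7 kcal/mol. The class's own record, 132 steps computed alike: a median move of -3.9 kcal/mol, eight of ten from -4.5 kcal/mol to -3.1 kcal/mol: this step lies at the lower edge of that span. What to allow for on a next step of this class computed alike: 0.8 kcal/mol around the barrier at B3LYP-D3(BJ)/def2-SVP with the class's median added, as in eight of ten or more of these steps. Tried on this step: 38.3 kcal/mol expected, 37.7 kcal/mol found at B3LYP-D3(BJ)/def2-TZVP: off by 0.6 kcal/mol, inside the allowance. On the same geometries the more reliable ωB97M-V/def2-TZVP gives this step a barrier of 45.2 kcal/mol.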